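Let us put the step on the board: `C1(=NN(C[C:8]#[CH:6])c2nc(cs2)-c2ccc(cc2)Cl)CCCC1.C(c1ccc(F)cc1)[N:7]=[N+:5]=[N-:9]>>C(N(c1scc(n1)-c1ccc(Cl)cc1)N=C1CCCC1)[c:8]1[cH:6][n:7](Cc2ccc(F)cc2)[n:5][n:9]1`. On the alkyne, we see that C6 is the terminal carbon and bears a hydrogen, while C8 carries a methylene group. That methylene sits on a nitrogen that also bears a thiazole ring and a second nitrogen, which is double-bonded to a cyclopentane ring. On the azide, N7 carries the fluorobenzyl group, N5 is the central nitrogen and N9 is the terminal one.

The reaction is a cycloaddition of an azide to a terminal alkyne that gives the 1,4-triazole.

We draw two new bonds between the partners, C6-N7 and C8-N9.

What could one say from the drawing? The forecaster had the drawings, the changing bonds, the method and the questions, but no number. The forecaster judged that neither partner would be strongly activated. It reasoned that the groups beyond the methylene would affect the alkyne only weakly. It thought the fluorine too remote to matter. The forecaster expected the cost of bending both partners to set the barrier. It reasoned that the large aromatic partners would lose part of their stacking attraction at the aligned geometry, and it thought that some of that contact would remain. The forecaster expected C6-N7 to be the shorter forming bond, since N7 would carry the larger orbital coefficient and C6 would stand open. It expected C8-N9 to be the longer of the pair. Both geometries and energies were obtained with OrbMol v2 (a neural network potential). The potential approximates ωB97M-V with def2-TZVPD. Energies and geometries both carry a correction from a small network taught on similar steps at the potential's target DFT level.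

Now we turn to the saddle point. The computed structure shows lengths of 2.11 Å for C6-N7 and 2.18 Å for C8-N9 in the transition state.

The guess of 2.03 Å for C6-N7 ended up 0.08 Å too short.

The guess of 2.20 Å for C8-N9 lay 0.02 Å too long.

For scale, we set beside them C6-N7 at 1.35 Å at the end of the path and C8-N9 at 1.36 Å at the product end of the path.

How high is the climb? Values are gas-phase electronic energy, measured from the complex of the two partners. For this step we have a barrier that comes to 28.5 kcal/mol. The start is one located arrangement of the partners, in one conformer, which need not be the lowest.

The blind forecast of 23.0 kcal/mol for the barrier came out 5.5 kcal/mol too low.

And where does the step finish? On the board we write an energy of reaction of -70.0 kcal/mol from the first minimum to the last.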